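`C[C:6](C)=[C:1]=O.O=[C:9]=[CH:3]C(F)(F)F`

Two methyl groups sit on C6, and a trifluoromethyl group and a hydrogen sit on C3, in the reaction `C[C:6](C)=[C:1]=O.O=[C:9]=[CH:3]C(F)(F)F>>C[C:6]1(C)[C:1](=O)[C@@H:3](C(F)(F)F)[C:9]1=O`. The step drawn here, read from left to right, is a [2+2] cycloaddition of two ketenes to a cyclobutane-1,3-dione. The molecule `C[C:6](C)=[C:1]=O` is dimethylketene: its chain of cumulated double bonds consists of C6, C1 and an oxygen atom, and C6 carries no hydrogen. The molecule `O=[C:9]=[CH:3]C(F)(F)F` is the trifluoromethyl-substituted ketene: its chain consists of C3, C9 and an oxygen atom, and the three fluorine atoms stand on the carbon attached to C3. C6 and C3 are the outer carbons of the two ketenes. C1 and C9 are the inner carbons, and each has only two neighbours: its outer carbon and its oxygen atom. Neither inner carbon bears a hydrogen or any other substituent. The atoms pair crosswise, the outer carbon of each molecule with the inner carbon of the other. C6-C9 forms and links the carbon with the two methyl groups to the inner carbon of the second ketene. C1-C3 forms and links the inner carbon of dimethylketene to the carbon with the trifluoromethyl group. C6-C1 drops to a single bond, and C3-C9 drops to a single bond. Both carbon-oxygen double bonds are present on each side of the reaction as drawn. The product `C[C:6]1(C)[C:1](=O)[CH:3](C(F)(F)F)[C:9]1=O` contains a new four-membered ring of carbon atoms. C1 and C9 are now ketone carbons, each bonded to both C6 and C3. In this class two molecules meet at the saddle point; level, geometries and harmonic frequencies: B3LYP-D3(BJ)/def2-SVP; ideal gases, 298.15 K, 1 atm each; barriers count from the separated molecules. From electronic to Gibbs free energy a barrier adds three changes: zero-point energy, thermal enthalpy, and entropy times minus the temperature. A correction of +14.1 kcal/mol leads from 9.1 kcal/mol in electronic energy to 23.2 kcal/mol in free energy. By itself the entropy term is +13.3 kcal/mol: two molecules that moved freely are one unit at the saddle point, and that motion is now vibration. Four in five of 99 counted reactions of the class show a correction from +12.9 kcal/mol to +14.7 kcal/mol, median +13.8 kcal/mol; here it lies inside that range. For a further reaction of the class: its electronic barrier plus 13.8 kcal/mol, margin 0.9 kcal/mol: enough in at least four of five counted reactions. For this reaction the sum is 22.9 kcal/mol, the computed barrier 23.2 kcal/mol: a gap of 0.3 kcal/mol, inside the margin.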